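`c1ccc(O[C:8]2=[CH:2][CH2:5][N:9]=[N:1][CH2:4]2)cc1`

A phenoxy group sits on C8 in this step: `c1ccc(O[C:8]2=[CH:2][CH2:5][N:9]=[N:1][CH2:4]2)cc1>>c1ccc(O[C:8]([CH:2]=[CH2:5])=[CH2:4])cc1.[N:1]#[N:9]`. As drawn, from left to right, this step is a retro-Diels-Alder loss of dinitrogen from a 3,6-dihydropyridazine to a diene.

The reactant `[CH:2]1=[C:8](Oc2ccccc2)[CH2:4][N:1]=[N:9][CH2:5]1` is a six-membered ring with two adjacent nitrogens, N1 and N9, joined by a double bond. Read round the ring from N1, the atoms are C4, C8, C2, C5 and N9. C8 and C2 share the ring's carbon-carbon double bond. C8 bears the phenoxy group through its oxygen and carries no hydrogen, while C2 carries one hydrogen and no other group. C4 and C5 are plain methylene carbons with no substituent. Each of them stands between a nitrogen and an alkene carbon: C4 is bonded to N1 and C8, and C5 is bonded to N9 and C2. The phenoxy group therefore stands on an inner carbon of the four-carbon chain C4, C8, C2, C5, and C2 is the other inner carbon of that chain. The phenyl ring on the oxygen carries no substituent, and neither it nor the oxygen has a bond on the list of those that change.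

The two carbon-nitrogen bonds of the ring are the bonds that go: C4-N1 breaks and C5-N9 breaks. The ring opens into two molecules, and no bond forms between atoms that were unbonded in the reactant. The other four changes are changes of bond order. N9-N1 rises to a triple bond, which gives `N#N`. In the diene `[CH2:5]=[CH:2][C:8](=[CH2:4])Oc1ccccc1`, C4-C8 rises to a double bond, C2-C5 rises to a double bond, and C8-C2 drops to a single bond. C4 and C5 each keep two hydrogens as the methylene ends of the diene, C2 keeps its one hydrogen, and C8 keeps the phenoxy group.

Both barriers count from the reactant at its lowest located minimum, at B3LYP-D3(BJ)/def2-SVP, with geometries and harmonic frequencies of that level, as an ideal gas at 298.15 K and 1 atm; in this class one molecule passes through the saddle point. From electronic to Gibbs free energy a barrier adds three changes: zero-point energy, thermal enthalpy, and entropy times minus the temperature. 10.2 kcal/mol in electronic energy, 8.6 kcal/mol in free energy: a correction of -1.6 kcal/mol. Over 337 counted reactions of the class: a median of -1.9 kcal/mol, -2.3 kcal/mol to -1.3 kcal/mol for four in five; here it lies inside that range. For a further reaction of the class: its electronic barrier less 1.9 kcal/mol, margin 0.6 kcal/mol: enough in at least four of five counted reactions. Here: 8.3 kcal/mol with the median correction, 8.6 kcal/mol by the calculation: 0.3 kcal/mol apart, inside the margin.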